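`CC(C)/[CH:5]=[S+:9]/[O-:4].C[C:6](C)=[CH:7]C=O`

Let me read the drawing. The sulfine `CC(C)/[CH:5]=[S+:9]/[O-:4]` carries an isopropyl group on C5, and its oxygen O4 sits on sulfur S9. The alkene has two methyl groups on C6. C7 carries the group that varies: formyl in `C[C:6](C)=[CH:7]C=O`, cyanomethyl in `C[C:6](C)=[CH:7]CC#N`. So the change sits right on a reacting atom. C5-C7 forms and O4-C6 forms, so a ring of five atoms closes: C5, S9, O4, C6, C7. In the formyl member the carbonyl carbon is bonded straight to C7. In the cyanomethyl member a methylene stands between C7 and the cyano group.

The forecaster reasoned that the conjugated carbonyl would pull the alkene's empty orbital down strongly. It reasoned that this would make C6 the electrophilic site for the oxygen end of the dipole. The forecaster thought the cyano group could only withdraw weakly through the saturated carbon. It expected that alkene to react as a less activated olefin. The forecaster expected the formyl member to have the lower barrier by a moderate margin.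

Barriers are counted from the separated molecules; unless something else is named they are given in electronic energy, in the gas phase, at ωB97M-V/def2-TZVP//B3LYP-D3(BJ)/def2-SVP. The blind forecast that the formyl member would have the lower barrier holds: the barrier in electronic energy above the separated molecules at ωB97M-V/def2-TZVP//B3LYP-D3(BJ)/def2-SVP in the gas phase for the cyanomethyl member, 16.5 kcal/mol, is higher than that for the formyl member, 13.8 kcal/mol. As to the size of the gap, the blind forecast of 3.0 kcal/mol for the gap by which the formyl member would lie below the other, both barriers taken in electronic energy above the separated molecules at ωB97M-V/def2-TZVP//B3LYP-D3(BJ)/def2-SVP in the gas phase, came out 0.3 kcal/mol too large, which counts as a hit. I fix the effect of the change in one line: the barrier in electronic energy above the separated molecules at ωB97M-V/def2-TZVP//B3LYP-D3(BJ)/def2-SVP in the gas phase of the cyanomethyl member lies 2.7 kcal/mol above that of the formyl member. The barrier in electronic energy above the separated molecules at B3LYP-D3(BJ)/def2-SVP in the gas phase for the formyl member, 3.5 kcal/mol, is lower than that for the cyanomethyl member, 5.8 kcal/mol.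

Now I go to the two transition states. The group sits on C7. The bond to ask about next is C5-C7. C5-C7 at the transition state of the formyl member, 2.30 Å, is longer than that bond at the transition state of the cyanomethyl member, 2.22 Å. I turn to O4-C6, on the other alkene carbon. O4-C6 at the transition state of the formyl member, 2.06 Å, is shorter than that bond at the transition state of the cyanomethyl member, 2.30 Å.

How far have the two bonds come? The bond orders are of Wiberg's kind, in the IAO basis, at B3LYP-D3(BJ)/def2-SVP. The mean share of their change in bond order that the two forming bonds have made at the transition state of the formyl member, 35%, and that at the transition state of the cyanomethyl member, 32%, are about the same. Inside the formyl member, at the transition state of the formyl member, O4-C6 and C5-C7 are about equally far along. How evenly do the bonds change across the pair? The synchronicity at the transition state of the cyanomethyl member, 0.82, is smaller than that at the transition state of the formyl member, 0.94. I place both on the path: the transition state is early in both members.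

Where does the step end? The reaction energy in electronic energy between the separate, relaxed molecules of the two sides at ωB97M-V/def2-TZVP//B3LYP-D3(BJ)/def2-SVP in the gas phase for the formyl member, -35.7 kcal/mol, is higher than that for the cyanomethyl member, -38.8 kcal/mol.

Which distance at the transition state goes with the barrier in this pair?

In this pair the lower barrier in electronic energy above the separated molecules at ωB97M-V/def2-TZVP//B3LYP-D3(BJ)/def2-SVP in the gas phase goes with the shorter O4-C6 distance at the transition state.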